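`CC(C)(C)[C:4]([C-:5](C#N)[N+:2](C)=[CH2:6])=[O:8]>>CC(C)(C)[C:4]1=[C:5](C#N)[N:2](C)[CH2:6][O:8]1`

`C[N+:2](=[CH2:6])[C-:5](C#N)[CH:4]=[O:8]>>C[N:2]1[CH2:6][O:8][CH:4]=[C:5]1C#N`

The two reactions drawn here belong to one class: read from left to right, each is a ring closure of an acyl azomethine ylide to a 4-oxazoline.

The one change between the two starting materials sits on the carbonyl carbon C4: the tert-butyl member carries a tert-butyl group there, and the hydrogen member carries a plain hydrogen. Everything else is the same in both. Each starting material is an open chain running O8, C4, C5, N2, C6. O8 is the carbonyl oxygen, double-bonded to C4. C5 carries a formal negative charge and a cyano group. N2 carries a formal positive charge and a methyl group, and it is double-bonded to the methylene carbon C6. To close the ring, the two ends of the chain meet and the new bond C6-O8 forms. No bond breaks outright. N2-C6 drops to a single bond, C4-O8 drops to a single bond, and C5-C4 rises to a double bond. The changed group stands directly on C4, an atom that gains no new neighbour but whose bonds to O8 and C5 change, and it is one atom away from O8, an end of the new bond. The products are five-membered rings of O8, C4, C5, N2 and C6 with no formal charges, and the cyano group stays on C5, the methyl group on N2.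

The numbers compared are electronic energies in the gas phase; a barrier means, for both members, the height above the reactant at its lowest located minimum; a gap is called only where it is larger than 1.0 kcal/mol; one set of geometries, from B3LYP-D3(BJ)/def2-SVP, serves both levels.

The tert-butyl member comes to a barrier of 8.3 kcal/mol at B3LYP-D3(BJ)/def2-SVP, the hydrogen member to one of 11.1 kcal/mol: the two lie 2.8 kcal/mol apart, and the tert-butyl member has the lower barrier.

At ωB97M-V/def2-TZVP one finds a barrier of 6.4 kcal/mol for the tert-butyl member and of 8.6 kcal/mol for the hydrogen member; the gap is 2.2 kcal/mol, and the lower barrier is the tert-butyl member's.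

With the change of level the tert-butyl member's barrier moves by -1.9 kcal/mol and the hydrogen member's by -2.5 kcal/mol; the gap between the two, counted as the hydrogen member's barrier less the tert-butyl member's, changes from +2.8 kcal/mol to +2.2 kcal/mol, by 0.6 kcal/mol.

Among 30 counted pairs that 33 reactions of the class form, 2.2 kcal/mol is the median size of a barrier's move and 0.4 kcal/mol that of a gap's; eight of ten gaps move by 0.6 kcal/mol or less; of the 16 pairs whose gap is called at B3LYP-D3(BJ)/def2-SVP, the order at ωB97M-V/def2-TZVP is the same in 12, the reverse in none and too close to call in 4; the class's count takes in this pair too.

Turning to a further pair of the class, the gap at B3LYP-D3(BJ)/def2-SVP stands for the gap at ωB97M-V/def2-TZVP, give or take 0.6 kcal/mol in eight cases of ten; a single barrier is another matter: its median move, 2.2 kcal/mol, is at least twice the gap's, 0.4 kcal/mol; none of these numbers says how accurate either level is.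

For this pair the gap's move is 0.6 kcal/mol: within the 0.6 kcal/mol that covers eight cases of ten; and the order stands: the lower barrier is the tert-butyl member's at B3LYP-D3(BJ)/def2-SVP and at ωB97M-V/def2-TZVP.

How often such an estimate holds was counted on some computed cases of the class; for further cases it may hold less often.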